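`C[N+:4](C)(C)[N-:2][C:6](=[O:1])[C:3]1(C=O)CC1`

The bonds C3-N2, C3-C6 and N2-N4 are the ones to be made and broken in `C[N+:4](C)(C)[N-:2][C:6](=[O:1])[C:3]1(C=O)CC1>>C[N:4](C)C.O=C[C:3]1([N:2]=[C:6]=[O:1])CC1`. The step drawn here, read from left to right, is a Curtius-type rearrangement of an N-acyl aminimide, the carbon group passing from the acyl carbon to nitrogen as the tertiary amine leaves.

What stands at the reacting atoms of the reactant? N4 is a positively charged nitrogen bearing three methyl groups, and N2, bonded to it, carries the formal negative charge. N2 is also bonded to the acyl carbon C6, which holds a double bond to O1. C6 is joined to C3, a carbon of a cyclopropane ring of three carbons. C3 also bears a formyl group, and the two remaining ring carbons are methylene groups.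

Which bonds change? C3-C6 breaks, N2-N4 breaks, and C3-N2 forms as the new bond.

What comes out of it? N4 leaves as neutral trimethylamine, `CN(C)C`. The other product is `[O:1]=[C:6]=[N:2][C:3]1(C=O)CC1`: C3 now bears N2 in place of C6, and C6-N2 rises to a double bond in the new isocyanate group on C3.

Counted from the reactant at its lowest located minimum: electronic energies, gas phase, geometries from B3LYP-D3(BJ)/def2-SVP throughout. At M06-2X/def2-TZVP this step's barrier is 42.5 kcal/mol, at ωB97M-V/def2-TZVP 41.3 kcal/mol: a move by -1.2 kcal/mol. In its class the 33 steps computed alike have a median move of -0.7 kcal/mol; the middle eight tenths reach from -0.8 kcal/mol to -0.3 kcal/mol: this step lies under the lower end of that span. For a next step of this class computed alike, add the class's median to its barrier at M06-2X/def2-TZVP and allow 0.4 kcal/mol either way for the barrier at ωB97M-V/def2-TZVP: for eight of ten or more of the counted steps the allowance was enough. By themselves this step's two barriers differ by 1.2 kcal/mol; the median puts the sum at 41.8 kcal/mol, a distance of 0.5 kcal/mol: outside the allowance. This step is itself among the 33 steps counted.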